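How far does the barrier of a step like this one move between two kinds of calculation, and what do I allow for on the next step of its kind?

Begin with the groups at the reacting atoms in `C=[C:4](/[C:7](N)=[CH:8]\C)[N:1](C)N>>C=[C:4]1[C-:7](N)[C@H:8](C)[N@@+:1]1(C)N`. The steps of one class all share one pattern of changing bonds between the same elements; in this step a carbon-nitrogen bond forms and a carbon-carbon double bond becomes a single bond; the members are steps that start from one molecule, taken from a public data set and computed anew. For the class it counts which bonds change and which of them share an atom, nothing else in the molecule; no member has more than 10 non-hydrogen atoms.

The reactant is an open-chain diene: a methylene end is double-bonded to C4, and C7 is double-bonded to C8. N1 is attached to C4 and carries a methyl group and an amino group, so this nitrogen has a second nitrogen on it. C7 carries an amino group of its own, and C8 carries one hydrogen and a methyl group. Counting along the chain, N1 and C8 are three bonds apart, by way of C4 and C7, so a bond between them closes a ring. In this step N1-C8 forms and C7-C8 drops to a single bond. The product is a four-membered ring of N1, C4, C7 and C8, with the methylene on C4 outside the ring. N1 bears a formal positive charge, C7 bears a formal negative charge beside its amino group, and C8 is a stereocentre bearing its hydrogen and methyl group.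

Gas phase, electronic energies, barriers from the minimum at the reactant end of the path; the geometries come from B3LYP-D3(BJ)/def2-SVP. Between B3LYP-D3(BJ)/def2-SVP and ωB97M-V/def2-TZVP this step's barrier moves by -0.2 kcal/mol: from 69.6 kcal/mol to 69.4 kcal/mol. For that change the class's median is -0.5 kcal/mol over 96 steps computed alike; eight of ten lie between -3.4 kcal/mol and +2.8 kcal/mol; this step lies inside that span. In the median the class hardly moves, by -0.5 kcal/mol: what matters is the allowance; the barrier at ωB97M-V/def2-TZVP of a next step computed alike is estimated by its barrier at B3LYP-D3(BJ)/def2-SVP with the class's median added, give or take 3.3 kcal/mol: eight of ten or more of the counted steps lay inside. If nothing is added, this step's barrier at B3LYP-D3(BJ)/def2-SVP is 0.2 kcal/mol off the one at ωB97M-V/def2-TZVP; with the median added the sum reads 69.1 kcal/mol and misses by 0.3 kcal/mol: within the allowance; for this one step adding the median widens the miss. This step is one of the 96 steps counted.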